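The question is what changes, bond by bond, in `C[C:4]1=[N+:9]([O-:3])CCC1.C[N:8]=[CH2:5]>>C[C@:4]12CCC[N:9]1[O:3][N:8](C)[CH2:5]2`, and what the calculation says of the barrier of this step.

The step drawn here, read from left to right, is a 1,3-dipolar cycloaddition of a nitrone to an imine. This way round is one of two ways in which these two partners could add; calculation alone does not settle which way such partners take in an experiment.

Two bonds have to be made: C4-C5 forms, and O3-N8 forms. C4-N9 drops to a single bond, and C5-N8 drops to a single bond. The nitrone is a five-membered ring of C4, N9 and three methylene carbons. C4 carries a methyl group, and N9 carries O3, with the positive formal charge on N9 and the negative one on O3. In the three-atom unit of the nitrone, N9 stands in the middle, with C4 and O3 at its ends. The imine has a methylene end at C5 and a methyl group on N8. The product carries no formal charges. Its second five-membered ring runs through C4, C5, N8, O3 and N9, and the two rings share C4-N9. O3 is bonded to N9 and N8. C4 is a stereocentre, bonded to its methyl group, a ring methylene carbon, N9 and C5.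

Barriers are told in electronic energy, at B3LYP-D3(BJ)/def2-SVP; the geometries are those optimised in the gas phase, and a solvent model enters by single-point energies on them; every barrier is taken from the separated molecules. The path computed for this step runs through the endo saddle point, though the exo one is lower in energy. For this step a barrier of 20.9 kcal/mol in the gas phase stands beside one of 23.1 kcal/mol in a conductor-like polarizable continuum model of acetonitrile; that makes a shift of +2.2 kcal/mol. Looking at all 63 counted steps of this class, a median shift of +3.7 kcal/mol is found, and a span of +2.4 kcal/mol to +4.8 kcal/mol for eight of ten; this step does not belong to those counted and lies below that span; most steps with a note of their own were left out of such counts, and so was this one. Should a further step of the class come up, to get the barrier in the conductor-like model of acetonitrile, add 3.7 kcal/mol to the one in the gas phase; the margin on that is 1.3 kcal/mol, the span's greatest distance from the median; the margin tells how well the one medium's barrier can stand in for the other's, nothing on the continuum model's accuracy. With this step's own numbers the rule reads 20.9 kcal/mol plus 3.7 kcal/mol, or 24.6 kcal/mol, while the conductor-like model of acetonitrile gives 23.1 kcal/mol, and that leaves 1.5 kcal/mol, outside the margin; without the 3.7 kcal/mol of the rule the gap is 2.2 kcal/mol.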